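In `CC[C:1]#[N+:7][S-:9]` an ethyl group sits on C1, and from C1 the chain runs through N7, which carries a positive formal charge, to S9, which carries a negative one. In `CS[CH:2]=[CH2:3]` a methylthio group sits on C2, and C3 is the methylene end of the double bond.

Which end of the chain meets which end of the alkene? The drawn product, `CC[C:1]1=[N:7][S:9][CH2:3][C@@H:2]1SC`, settles that. In it C1 is bonded to C2 and S9 to C3, so the carbon with the ethyl group and the carbon with the methylthio group stand side by side, and C3 lies between C2 and S9.

What happens to the bonds? Two bonds form in this step, C1-C2 and S9-C3. C1-N7, drawn triple in the reactant, drops to a double bond, and C2-C3 drops to a single bond. The nitrogen-sulfur bond is drawn single on both sides. The formal charges on N7 and S9 are gone in the product.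

What does the product look like? Counting round the new ring gives C1, N7, S9, C3 and C2, a five-membered ring with one double bond. The ethyl group remains on C1 as a ring substituent, and the methylthio group remains on C2. C2 now carries four different substituents: a hydrogen, the sulfur of the methylthio group, C1 and C3. The product is drawn as one of its two mirror forms.

Each number in a solvent rests on single points at the gas-phase geometries, in electronic energy at B3LYP-D3(BJ)/def2-SVP, and is set against the gas phase; the barrier is counted from the complex of the two partners; up to 0.5 kcal/mol counts as about the same.

The calculation arrives at a barrier of 14.5 kcal/mol in the gas phase for this step.

In the complex, C1-C2 and S9-C3 are still to form.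

In the conductor-like model acetonitrile raises the barrier by 1.5 kcal/mol and toluene raises it by 0.8 kcal/mol.

In SMD acetonitrile raises the barrier by 1.5 kcal/mol and toluene raises it by 0.9 kcal/mol.

Which of the two continuum models is used, the conductor-like one or SMD, moves the barrier by no more than 0.5 kcal/mol for either solvent.

No bond of the ethyl group on C1 or of the methylthio group on C2 changes as drawn.

By charge is meant the IAO charge.

The labelled atoms are C1, the carbon bearing the ethyl group, N7 and S9 of the three-atom chain, C2, the alkene carbon bearing the methylthio group, and C3, the methylene end; at them C1-C2 and S9-C3 form, C1-N7 drops to a double bond and C2-C3 drops to a single bond.

At the transition state the labelled atoms bear about as much charge, signs aside, as at the reactant end of the path.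

Of every 100 steps computed alike whose labelled atoms bear about as much charge, signs aside, at the transition state, acetonitrile in the conductor-like model lowers the barrier in 47, leaves it about the same in 35 and raises it in 18: this step is one of the 18 with the higher barrier; in SMD acetonitrile raises this step's barrier.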